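Both paths start from the same two molecules, `[CH:5]#[N+:3][NH-:4]` and `C[C:2]#[C:6]c1cccc(Cl)c1`. One is a chain of three atoms. C5 carries a hydrogen and is joined by a triple bond to N3, which bears the positive formal charge, while N4, with its own hydrogen, bears the negative one. The other is an alkyne whose triple bond joins C2, the carbon with the methyl group, to C6, the carbon with the chlorophenyl ring. In each case the two ends of the chain, C5 and N4, bond to the two alkyne carbons. Two bonds form, and a five-membered ring closes that holds N3 and N4 as neighbours.

The fork lies in which carbon goes to which end of the chain. Path 1 is drawn as `[CH:5]#[N+:3][NH-:4].C[C:2]#[C:6]c1cccc(Cl)c1>>C[c:2]1[cH:5][n:3][nH:4][c:6]1-c1cccc(Cl)c1`, with C5-C2 and N4-C6 as the new bonds. Path 2 is drawn as `[CH:5]#[N+:3][NH-:4].C[C:2]#[C:6]c1cccc(Cl)c1>>C[c:2]1[nH:4][n:3][cH:5][c:6]1-c1cccc(Cl)c1`, with C5-C6 and N4-C2 as the new bonds. The products are isomers, `Cc1cn[nH]c1-c1cccc(Cl)c1` and `Cc1[nH]ncc1-c1cccc(Cl)c1`, and they differ in where the methyl group and the chlorophenyl ring stand relative to the two nitrogens.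

Two questions about energy are open here: how high is the barrier on each path, and can the calculation separate the two? Questions about the bonds and the charges come with them. By bond order is meant the Wiberg bond order in the IAO basis, by charge the IAO charge, at B3LYP-D3(BJ)/def2-SVP. How far have the new bonds come when each path reaches its transition state, and does one of the pair run ahead of the other? What charge do the two alkyne carbons carry there?

At the transition state of each path the reacting atoms form a ring of five atoms. C5-C2 has made 18% of its change in bond order at the transition state of path 1, and N4-C6 has made 14% of its change in bond order. Path 2 has its own pair of new bonds: C5-C6 has made 18% of its change in bond order at the transition state of path 2, and N4-C2 has made 15% of its change in bond order.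

The next matter is the height of these two saddle points. Energies are given in electronic energy at ωB97M-V/def2-TZVP//B3LYP-D3(BJ)/def2-SVP in the gas phase and a barrier is counted from the separated molecules, unless something else is named. In the calculation, the barrier in electronic energy above the separated molecules at ωB97M-V/def2-TZVP//B3LYP-D3(BJ)/def2-SVP in the gas phase on path 1, 11.0 kcal/mol, and that on path 2, 10.7 kcal/mol, are about the same. Set directly side by side, the barrier in electronic energy above the separated molecules at ωB97M-V/def2-TZVP//B3LYP-D3(BJ)/def2-SVP in the gas phase of path 2 and that of path 1 lie 0.3 kcal/mol apart, which counts as about the same. On the choice between the two, path 2 and path 1 lie too close to name a winner.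

What, then, can be said of the two saddle points one against the other? For the two ends of the chain, the two paths are about the same in the charge on C5 and the charge on N4, all at the transition state. The alkyne carbons are the place to look next. On path 1, C2 is the carbon that meets C5, and on path 2 that carbon is C6. The optimised structure on the one side shows a charge of -0.04 e on C2 at the transition state of path 1 beside a charge of -0.06 e on C6. The other side shows a charge of 0.00 e on C2 at the transition state of path 2 beside a charge of -0.09 e on C6.

Does one new bond run ahead of its partner within a path? At the transition state of path 1, C5-C2 and N4-C6 are about equally far along, and C5-C6 and N4-C2 are about equally far along at the transition state of path 2. And where on the way to the products do the saddle points stand? In the calculation, the transition state is early in both paths.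

The two isomeric products remain to be compared. The reaction energy in electronic energy between the separate, relaxed molecules of the two sides at ωB97M-V/def2-TZVP//B3LYP-D3(BJ)/def2-SVP in the gas phase on path 2, -109.4 kcal/mol, is lower than that on path 1, -107.8 kcal/mol. The same two saddle points can be read once more: the barrier in electronic energy above the separated molecules at B3LYP-D3(BJ)/def2-SVP in the gas phase on path 1, 7.9 kcal/mol, and that on path 2, 8.2 kcal/mol, are about the same.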